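Which bonds have to be made, and which broken? Read them off the reaction as drawn: `CO[C:3](=[CH2:8])/[CH:1]=[CH:6]/C.CCOC(=O)[C:7]#[CH:5]>>CCOC(=O)[C:7]1=[CH:5][CH2:8][C:3](OC)=[CH:1][C@H:6]1C`. Two bonds form, C8-C5 and C6-C7, and no bond breaks outright. C8-C3 drops to a single bond, C1-C6 drops to a single bond, and C3-C1 rises to a double bond. C5-C7 is drawn triple on the left and double on the right. What do you get on the product side? Count round the new ring and you find six atoms: C7, C5, C8, C3, C1 and C6. The methoxy group stands on C3, the methyl group on C6 and the ester group on C7. The step drawn here, read from left to right, is a Diels-Alder reaction with an alkyne as the dienophile. Turning an acyl group about its bond to the alkyne carbon can give more than one saddle point, and only one of them is given here, so its barrier is not shown to be the lowest; in a check of twelve reactions of ester and ketone alkynes (b3lyp-d3bj with def2-svp, three starts each, one group turned) two or three were found, the next about as high as the lowest on ten.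

Where does the geometry come from? The saddle point and the minima on both sides were optimised at B3LYP-D3(BJ)/def2-SVP, and at that saddle point the reacting atoms form a ring of six atoms. Every other level you meet today is a single point on those geometries. That leaves you with two open questions. How far does the barrier differ from one level to the next? And how far does the reaction energy differ?

Before any number, you need the convention: energies are given in electronic energy at B3LYP-D3(BJ)/def2-SVP in the gas phase and a barrier is counted from the separated molecules, unless something else is named.

Now the shifts. Stay with the basis set of the optimisation and take the plain functional: from B3LYP-D3(BJ)/def2-SVP to B3LYP/def2-SVP//B3LYP-D3(BJ)/def2-SVP the barrier, counted from the separated molecules, rises by 8.7 kcal/mol; both barriers are in electronic energy in the gas phase. Now hold on to the functional of the optimisation and change the basis set: from B3LYP-D3(BJ)/def2-SVP to B3LYP-D3(BJ)/6-31G(d)//B3LYP-D3(BJ)/def2-SVP the barrier, counted from the separated molecules, falls by 1.5 kcal/mol; both barriers are in electronic energy in the gas phase. Change both names at once: from B3LYP-D3(BJ)/def2-SVP to B3LYP/6-31G(d)//B3LYP-D3(BJ)/def2-SVP the barrier, counted from the separated molecules, rises by 7.2 kcal/mol; both barriers are in electronic energy in the gas phase. Leave that family for a functional of another name: from B3LYP-D3(BJ)/def2-SVP to M06-2X/6-311+G(d,p)//B3LYP-D3(BJ)/def2-SVP the barrier, counted from the separated molecules, rises by 6.7 kcal/mol; both barriers are in electronic energy in the gas phase. One level remains: from B3LYP-D3(BJ)/def2-SVP to ωB97X-D/6-311+G(d,p)//B3LYP-D3(BJ)/def2-SVP the barrier, counted from the separated molecules, rises by 6.6 kcal/mol; both barriers are in electronic energy in the gas phase.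

And the barriers themselves? The calculation gives a barrier of 10.3 kcal/mol at B3LYP-D3(BJ)/def2-SVP in the gas phase, in electronic energy, above the separated molecules. In the same order as the shifts, the next value is a barrier of 19.0 kcal/mol at B3LYP/def2-SVP//B3LYP-D3(BJ)/def2-SVP in the gas phase, in electronic energy, above the separated molecules. Then you have a barrier of 8.8 kcal/mol at B3LYP-D3(BJ)/6-31G(d)//B3LYP-D3(BJ)/def2-SVP in the gas phase, in electronic energy, above the separated molecules. The third of the shifted values is a barrier of 17.5 kcal/mol at B3LYP/6-31G(d)//B3LYP-D3(BJ)/def2-SVP in the gas phase, in electronic energy, above the separated molecules. The two remaining functionals carry a barrier of 17.0 kcal/mol at M06-2X/6-311+G(d,p)//B3LYP-D3(BJ)/def2-SVP in the gas phase, in electronic energy, above the separated molecules and a barrier of 16.9 kcal/mol at ωB97X-D/6-311+G(d,p)//B3LYP-D3(BJ)/def2-SVP in the gas phase, in electronic energy, above the separated molecules.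

What about the second question? Keep the same order of levels, and you begin with a reaction energy of -71.6 kcal/mol at B3LYP-D3(BJ)/def2-SVP in the gas phase, in electronic energy, between the separate, relaxed molecules of the two sides. Then come a reaction energy of -63.2 kcal/mol at B3LYP/def2-SVP//B3LYP-D3(BJ)/def2-SVP in the gas phase, in electronic energy, between the separate, relaxed molecules of the two sides and a reaction energy of -71.9 kcal/mol at B3LYP-D3(BJ)/6-31G(d)//B3LYP-D3(BJ)/def2-SVP in the gas phase, in electronic energy, between the separate, relaxed molecules of the two sides. Next you write down a reaction energy of -63.5 kcal/mol at B3LYP/6-31G(d)//B3LYP-D3(BJ)/def2-SVP in the gas phase, in electronic energy, between the separate, relaxed molecules of the two sides. The calculation closes the series with a reaction energy of -68.5 kcal/mol at M06-2X/6-311+G(d,p)//B3LYP-D3(BJ)/def2-SVP in the gas phase, in electronic energy, between the separate, relaxed molecules of the two sides and a reaction energy of -70.4 kcal/mol at ωB97X-D/6-311+G(d,p)//B3LYP-D3(BJ)/def2-SVP in the gas phase, in electronic energy, between the separate, relaxed molecules of the two sides.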